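Look at the two reactants as drawn, `C[O:6][C:3](C)(C)[CH2:2][O:1]N` and `C[O:6][C:3](C)(C)[CH2:2][OH:1]`. In both, C3 carries two methyl groups and the methoxy oxygen O6, and its neighbour C2 is a methylene carbon bonded to O1. What is changed? Only the group on O1: an amino group in one member, a hydrogen in the other. O1 is itself a reacting atom. It gives up its bond to C2 and takes a bond to C3.

Now read the whole step, `C[O:6][C:3](C)(C)[CH2:2][O:1]N>>C[O:6][CH2:2][C:3](C)(C)[O:1]N`. Two bonds break, C3-O6 and C2-O1. Two bonds form, C3-O1 and C2-O6. The four reacting atoms make a ring of four at the transition state, and the two oxygen groups have swapped carbons in the product.

What would you expect from the structures alone? The forecaster pictured both oxygens bridging the two carbons at the saddle point, each expected to carry a share of positive charge. The forecaster reasoned that a nitrogen lone pair next to O1 could share that charge over two neighbouring heteroatoms, where a hydrogen should offer nothing of the kind. It reasoned that the nitrogen would also weaken C2-O1 in the reactant. Against this, the forecaster thought that the amino group might take away some donor strength of O1 toward C3. The forecaster judged the first two effects to outweigh the third, and it expected a clear margin for the amino member.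

Now you need energies, and a convention for them: unless something else is named, an energy here is an electronic energy at B3LYP-D3/TZVP in the gas phase, and a barrier is counted from the reactant as the data set optimised it on its own. The energies are the RGD1 data set's own, at B3LYP-D3/TZVP; the set assigned each saddle point to its reaction with a trained classifier and reports no path followed from any of them at a DFT level; bond orders and charges are ours, at B3LYP-D3(BJ)/def2-SVP on the data set's geometries.

Which member has the lower barrier? The calculation gives its answer: the blind forecast that the amino member would have the lower barrier holds: the barrier in electronic energy at B3LYP-D3/TZVP in the gas phase (above the reactant as the data set optimised it on its own) for the hydrogen member, 74.2 kcal/mol, is higher than that for the amino member, 66.8 kcal/mol. On the difference between the members, the barrier in electronic energy at B3LYP-D3/TZVP in the gas phase (above the reactant as the data set optimised it on its own) of the amino member lies 7.4 kcal/mol below that of the hydrogen member. On the size of the gap: the blind forecast of 3.0 kcal/mol for the gap by which the amino member would lie below the other, both barriers taken in electronic energy at B3LYP-D3/TZVP in the gas phase (above the reactant as the data set optimised it on its own), came out 4.4 kcal/mol too small.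

Where does each step come out in energy? The calculation finds that the reaction energy in electronic energy at B3LYP-D3/TZVP in the gas phase (between the molecules of the two sides, each as the data set optimised it on its own) for the hydrogen member, -3.0 kcal/mol, and that for the amino member, -3.5 kcal/mol, are about the same.

Turn to the saddle points. A word on the measure: by bond order is meant the Wiberg bond order in the IAO basis, at B3LYP-D3(BJ)/def2-SVP on the data set's geometries. The changed group stands on O1. The bonds to ask about next are those of O1. For the bond that forms at O1, the share of its change in bond order that C3-O1 has made at the transition state of the amino member, 25%, is smaller than that at the transition state of the hydrogen member, 34%. For the bond that breaks at O1, C2-O1 is further along than C3-O1 at the transition state of the amino member, and C2-O1 is further along than C3-O1 at the transition state of the hydrogen member.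

And the methoxy side? In the amino member, at the transition state of the amino member, C2-O6 is less advanced than C3-O6; likewise, at the transition state of the hydrogen member, C2-O6 is less advanced than C3-O6. For the two forming bonds, at the transition state of the hydrogen member, C2-O6 and C3-O1 are about equally far along. What of the remaining quantities? The calculation finds that the two members are about the same in the mean share of their change in bond order that the four forming and breaking bonds have made, the share of its change in bond order that C2-O6 has made, the share of its change in bond order that C3-O6 has made, the share of its change in bond order that C2-O1 has made and the synchronicity, all at the transition state. As to where the saddle points lie, the transition state is central in both members.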